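A: In `C/[CH:9]=[CH:1]\O.C[C:3](C)=[NH:8]>>C[C:3]1(C)[NH:8][C@@H:1](O)[C@H:9]1C`, C3-C9 and N8-C1 have to be made: what else changes, and what does the barrier come to in two kinds of calculation?

B: What changes in this step is this: a carbon-carbon bond forms, a carbon-nitrogen bond forms, a carbon-carbon double bond becomes a single bond and a carbon-nitrogen double bond becomes a single bond; the class of this step holds steps that start from two molecules, taken from a public data set and computed anew, that share one pattern of such changes with it. Membership goes by the changing bonds and by which of them share an atom, not by what else the molecules bear; the largest member has 10 non-hydrogen atoms. Let us read the drawing label by label. One molecule is an enol, a three-carbon chain whose double bond joins C9 and C1. C9 bears a methyl group and a hydrogen; C1 bears a hydroxyl group and a hydrogen, and the methyl and hydroxyl groups stand on the same side of that double bond. The other molecule is an imine: C3 bears two methyl groups and is double-bonded to N8, which bears one hydrogen. The new bonds pair the ends crosswise: C3 of the imine joins C9 of the enol, and N8 joins C1, the carbon with the hydroxyl group. C1-C9 drops to a single bond and C3-N8 drops to a single bond. At the saddle point the reacting atoms C3, C9, C1 and N8 form a ring of four atoms. The product has a saturated four-membered ring of three carbons and one nitrogen, in which C1 and C9 are stereocentres as drawn.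

The geometries come from B3LYP-D3(BJ)/def2-SVP; the barriers, electronic energies in the gas phase, count from the separated molecules. At M06-2X/def2-TZVP this step's barrier is 59.6 kcal/mol, at ωB97M-V/def2-TZVP 58.7 kcal/mol: a move by -0.9 kcal/mol. That move has a median of -1.0 kcal/mol in its class (85 steps computed alike) and runs from -2.0 kcal/mol to -0.4 kcal/mol in eight of ten: this step lies inside that span. The barrier at M06-2X/def2-TZVP with the class's median added came within 1.0 kcal/mol of the barrier at ωB97M-V/def2-TZVP in eight of ten or more of these steps: allow for as much on a next step of the class. Taken as it is, this step's barrier at M06-2X/def2-TZVP misses the one at ωB97M-V/def2-TZVP by 0.9 kcal/mol; once the median is added the distance is 0.1 kcal/mol (the sum: 58.6 kcal/mol): within the allowance. The 85 steps counted include this step.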